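Read as drawn, the azide `COC(=O)[N:4]=[N+:7]=[N-:6]` has its ester group directly on N4, a reacting atom, and N6 is its free end. In the alkyne `FC(F)(F)C[C:1]#[CH:8]` the triple bond joins C1 to the terminal C8, and C1 carries a methylene that bears a trifluoromethyl group. The reaction is `COC(=O)[N:4]=[N+:7]=[N-:6].FC(F)(F)C[C:1]#[CH:8]>>COC(=O)[n:4]1[n:7][n:6][cH:8][c:1]1CC(F)(F)F`. Two bonds form, N4-C1 and N6-C8, and the product is a five-membered ring. The second member uses the alkyne `FC(F)(F)OC[C:1]#[CH:8]`, where the same methylene bears a trifluoromethoxy group. The one change therefore lies further off: C1 reacts, the methylene stands next to it, and the varied group lies beyond the methylene.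

The forecaster reasoned that both groups would withdraw electrons through the bonds alone. It argued that the methylene would pass on a nearly equal pull from each. The forecaster mistakenly thought that the oxygen lone pairs would donate back slightly, so that the trifluoromethyl group would pull a little harder, but the saturated methylene keeps those lone pairs out of conjugation with the triple bond. An azide made electron-poor by its ester should meet a more electron-poor alkyne with a slightly higher barrier. The forecaster expected the two barriers to come out about the same, with the trifluoromethoxy member nominally the lower.

What follows is electronic energy at ωB97M-V/def2-TZVP on geometries from B3LYP-D3(BJ)/def2-SVP in the gas phase, with each barrier counted from the separated molecules, wherever nothing else is named. On the ordering of the two barriers, the blind forecast that the two barriers would come out about the same does not hold: the barrier in electronic energy above the separated molecules at ωB97M-V/def2-TZVP//B3LYP-D3(BJ)/def2-SVP in the gas phase for the trifluoromethoxy member, 18.6 kcal/mol, is lower than that for the trifluoromethyl member, 20.3 kcal/mol. Set side by side, the barrier in electronic energy above the separated molecules at ωB97M-V/def2-TZVP//B3LYP-D3(BJ)/def2-SVP in the gas phase of the trifluoromethoxy member lies 1.7 kcal/mol below that of the trifluoromethyl member. As for the size of that gap, the blind forecast of 0.4 kcal/mol for the gap between the two barriers in electronic energy above the separated molecules at ωB97M-V/def2-TZVP//B3LYP-D3(BJ)/def2-SVP in the gas phase came out 1.3 kcal/mol too small.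

The transition states come next. The varied chain hangs on C1, and the bond to ask about is N4-C1, with N6-C8 beside it. The charges are IAO charges and the bond orders are of Wiberg's kind, in the IAO basis, at B3LYP-D3(BJ)/def2-SVP. N4-C1 at the transition state of the trifluoromethoxy member, 2.22 Å, is longer than N6-C8, 2.13 Å, and N6-C8 at the transition state of the trifluoromethyl member, 2.14 Å, is shorter than N4-C1, 2.21 Å. The two members are about the same in the N4-C1 distance, the N6-C8 distance, the charge on N4, the charge on N6, the charge on C1 and the charge on C8, all at the transition state. In the calculation, the transition state is early in both members. For the end of the step, the reaction energy in electronic energy between the separate, relaxed molecules of the two sides at ωB97M-V/def2-TZVP//B3LYP-D3(BJ)/def2-SVP in the gas phase for the trifluoromethoxy member, -68.3 kcal/mol, is lower than that for the trifluoromethyl member, -66.9 kcal/mol. The geometry calculations themselves give a barrier of 12.7 kcal/mol in electronic energy above the separated molecules at B3LYP-D3(BJ)/def2-SVP in the gas phase for the trifluoromethyl member, beside a barrier of 11.7 kcal/mol in electronic energy above the separated molecules at B3LYP-D3(BJ)/def2-SVP in the gas phase for the trifluoromethoxy member.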